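Which bonds are made and which are broken, and between which labelled atoms, in `Oc1ccc([C@H:4]2[CH:5]=[CH:3][CH2:8]2)cc1>>Oc1ccc(/[CH:4]=[CH:5]\[CH:3]=[CH2:8])cc1`?

As drawn, from left to right, this step is an electrocyclic ring opening of a cyclobutene.

The one bond that has to break is C4-C8. No bond has to be made between atoms that are apart in the reactant: the other three changes are changes of bond order between atoms already joined. C4-C5 rises to a double bond. C3-C8 rises to a double bond. C5-C3 drops to a single bond.

The reactant is a cyclobutene with one substituent, a para-hydroxyphenyl group. Its carbocycle has four members. Going round this ring, the atoms run C4, C5, C3, C8 and back to C4. C5 and C3 are the two alkene carbons, joined by the double bond of the ring, and each bears one hydrogen. C8 is a methylene carbon, bonded to C3 and C4. C4 is a saturated carbon and the one stereocentre of the reactant; it bears one hydrogen and the para-hydroxyphenyl group. Beyond the ring, C5, C3 and C8 bear hydrogen alone, so the substituent sits at C4, one end of the bond that breaks, and C8, the other end, bears two hydrogens. The benzene ring is bonded to the reacting atoms at C4 alone, and the hydroxyl group stands para to that point of attachment.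

The product is an isomer of the reactant, an open-chain diene with the unbranched sequence C4, C5, C3, C8. Its new double bonds are C4-C5 and C3-C8. C4 now bears the para-hydroxyphenyl group and one hydrogen as an alkene carbon, and C8 is a terminal methylene. Across C4-C5 the para-hydroxyphenyl group and C3 are drawn cis.

Counted from the reactant at its lowest located minimum; in this class one molecule passes through the saddle point; all at B3LYP-D3(BJ)/def2-SVP in the gas phase, the geometries and harmonic frequencies too.

Vibrations keep half a quantum each even at absolute zero: the zero-point energy; its change on the way to the saddle point goes into the barrier.

The barrier goes from 35.9 kcal/mol in electronic energy to 33.9 kcal/mol with zero-point energy: by -2.0 kcal/mol.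

Four in five of 208 counted reactions of the class show a correction from -2.1 kcal/mol to -1.6 kcal/mol, median -1.8 kcal/mol.

For a further reaction of the class: its electronic barrier less 1.8 kcal/mol, margin 0.3 kcal/mol: enough in at least four of five counted reactions.

What the median correction gives here, 34.1 kcal/mol, misses the computed 33.9 kcal/mol by 0.2 kcal/mol: inside the margin.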